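Before any energy, look at what is drawn: `COC[N:2]=[N+:6]=[N-:5].N#CC[CH:3]=[CH2:9]>>COC[N:2]1[N:6]=[N:5][CH2:9][C@H:3]1CC#N`. N2 carries the methoxymethyl group and stands at one end of the azide. N5 is the other end, with N6 between them, and neither of these two bears a substituent. On the other partner, C3 carries the cyanomethyl group and C9 is the methylene end of the alkene. The nitrile stands one carbon away from C3 and takes no part in the bonds drawn as changing. Two bonds form, N2-C3 and N5-C9, so the substituted nitrogen meets the substituted carbon. C3-C9 drops to a single bond, and N2-N6 drops to a single bond. In the product as drawn, N2, N6, N5, C9 and C3 make up a ring of five atoms. As drawn, from left to right, this step is a 1,3-dipolar cycloaddition of an azide to an alkene.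

A barrier for this step means little until one knows what stands behind it. Where were the structures found? The saddle point, at which the reacting atoms form a ring of five atoms, and the minima on both sides were optimised at B3LYP-D3(BJ)/def2-SVP. Every other level here is a single point on those structures. How far, then, does the barrier differ from level to level? And does the reaction energy differ as well?

One convention comes first: the level is B3LYP-D3(BJ)/def2-SVP in the gas phase, the energies are given in electronic energy and a barrier is counted from the separated molecules, unless something else is named.

Begin with the level that differs from the geometry's own in its basis set alone. Going from B3LYP-D3(BJ)/def2-SVP to B3LYP-D3(BJ)/def2-TZVP//B3LYP-D3(BJ)/def2-SVP, in electronic energy in the gas phase, raises the barrier, counted from the separated molecules, by 5.1 kcal/mol. Next comes the level with another functional and another basis set. Going from B3LYP-D3(BJ)/def2-SVP to M06-2X/6-31G(d)//B3LYP-D3(BJ)/def2-SVP, in electronic energy in the gas phase, raises the barrier, counted from the separated molecules, by 3.5 kcal/mol.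

Those are differences, and a sceptic also wants the values themselves. How high is the barrier at each level? One set of structures, the saddle point and the minima on both sides as optimised at B3LYP-D3(BJ)/def2-SVP, gives a barrier in electronic energy above the separated molecules in the gas phase of 11.0 kcal/mol at B3LYP-D3(BJ)/def2-SVP, 16.1 kcal/mol at B3LYP-D3(BJ)/def2-TZVP and 14.5 kcal/mol at M06-2X/6-31G(d).

What remains open is the energy between the two sides, taken on the same structures. The geometry's own level yields a reaction energy of -31.6 kcal/mol between the separate, relaxed molecules of the two sides, in electronic energy at B3LYP-D3(BJ)/def2-SVP in the gas phase. The next calculation yields a reaction energy of -23.5 kcal/mol between the separate, relaxed molecules of the two sides, in electronic energy at B3LYP-D3(BJ)/def2-TZVP//B3LYP-D3(BJ)/def2-SVP in the gas phase. Last comes a reaction energy of -38.7 kcal/mol between the separate, relaxed molecules of the two sides, in electronic energy at M06-2X/6-31G(d)//B3LYP-D3(BJ)/def2-SVP in the gas phase.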